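The forecaster saw the structures and the bonds that change, and it saw no number of the calculation. The step as drawn is `[N+](=O)([O-])c1[cH:7][cH:2][c:8](-c2[nH]c3ccc(cc3n2)C(Nc2ccccc2Cl)=O)o1.[CH3:3]>>c1ccc(Cl)c(c1)NC(c1ccc2c(c1)nc([nH]2)[C:8]1OC(=[CH:7][C@H:2]1[CH3:3])[N+](=O)[O-])=O`.

What is drawn? The substrate carries a five-membered ring with one oxygen, and C2 and C7 are its two ring carbons that bear hydrogen. C8 bears the fused ring system, and the nitro group stands on the ring carbon next to C7. In the product C3 is bonded to C2 through the new bond C2-C3. There C8-C2 turns into a single bond, and C2-C7 drops to a single bond. The change drawn is an attack of a small carbon radical at a ring carbon of a five-membered aromatic ring.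

How high should the barrier be? The forecaster reasoned that the new bond would make C2 tetrahedral and give up the aromatic character of the ring. It expected the unpaired electron to sit on C8 next to the ring oxygen and in conjugation with the fused ring. The forecaster judged that this radical would be well stabilised. It thought the electron-poor ring should favour the approach of the mildly nucleophilic methyl radical. The forecaster also reasoned that C2 was a less favourable site than an alpha carbon, since the spin would be less connected to the remaining double bond of the ring. It expected the activated ring and the stabilised product to lower the barrier a little.

How long should the new bond be at the saddle point? The forecaster concluded that the step should be clearly exothermic with an early transition state. It expected the forming bond C2-C3 to be long for that reason.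

What kind of numbers answer these questions? Energies and coordinates are those of OrbMol v2, which is a neural network potential. The measure is gas-phase electronic energy, from the isolated molecules.

How high is the barrier, then? The addition at C2 meets a 7.2 kcal/mol barrier. The blind forecast of 7.5 kcal/mol for the barrier was 0.3 kcal/mol too high. The path began from one initial conformer.

And the energy of the two sides? The step comes with a reaction energy that comes to -24.4 kcal/mol between the separate, relaxed molecules of the two sides.

How do the two ring bonds at C2 look in the three pictures? The ring shows C8-C2 of length 1.36 Å at the start of the path and C2-C7 at 1.42 Å at the reactant end. Beside these stand C8-C2 at 1.38 Å at the saddle and C2-C7 at 1.44 Å in the transition state. The third picture has C8-C2 measuring 1.50 Å at the path's end and C2-C7 at 1.51 Å at the end of the path.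

What of the new bond itself? The calculation shows C2-C3 measuring 1.54 Å at the path's product end and C2-C3 at 2.23 Å at the transition state. The guess of 2.30 Å for C2-C3 turned out 0.07 Å too long. The potential approximates ωB97M-V in def2-TZVPD. To match DFT on similar steps, the energy of the separated reactants was raised by four tenths of a kcal/mol.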